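At the reactant end of the path, before any bond has started to change, there are two molecules, `CC[C:9](C)=[N+:6]=[N-:5]` and `CO[C:8]#[CH:3]`. One is a diazo compound: C9 is doubly bonded to N6, and N6 is doubly bonded to N5, with a formal positive charge on N6 and a formal negative charge on N5. The other is an alkyne, with a triple bond between C3 and C8.

What do the two molecules become? The product as drawn is `CC[C@:9]1(C)[N:6]=[N:5][C:8](OC)=[CH:3]1`.

As drawn, from left to right, this step is a 1,3-dipolar cycloaddition of a diazo compound to an alkyne.

Which new bonds appear? Two bonds form, C9-C3 and N5-C8. The carbon of the diazo unit joins the alkyne carbon that bears hydrogen, and the terminal nitrogen joins the alkyne carbon that bears oxygen. No bond breaks as drawn.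

What becomes of the bonds already there? C9-N6 drops to a single bond. C3-C8 is a triple bond in the alkyne and a double bond in the product. N6-N5 is drawn as a double bond on both sides of the reaction, and the formal charges on N6 and N5 are gone from the drawn product. The product is a neutral ring of five atoms, running C9, N6, N5, C8 and C3.

What do the reacting atoms carry? C9 bears a methyl group and an ethyl group, and it has no hydrogen. In the product, C9 is a ring carbon with four different neighbours: C3, N6, the methyl group and the ethyl group. It is drawn as a stereocentre. C3 bears one hydrogen, and it keeps that hydrogen in the product. C8 bears a methoxy group through its oxygen, and the group stays on C8 in the ring. N5 and N6 carry no substituent at either end of the path.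

What shape does the step pass through? At the saddle point the reacting atoms form a ring of five atoms.

A path traced from the saddle point runs down to both ends and joins these structures. How far have C9-C3 and N5-C8 come at its top, and where does this step stand among its like?

Energies are electronic, at B3LYP-D3(BJ)/def2-SVP in the gas phase, counted from the complex of the two partners; how far a bond has come means the share made of its change in Wiberg bond order between the path's two ends. The barrier comes to 15.6 kcal/mol, the reaction energy to -59.1 kcal/mol. At the saddle point C9-C3 measures 2.26 Å (bond order 0.27) and N5-C8 measures 2.47 Å (bond order 0.20).

22%: so far, on the mean, the two forming bonds have come at the saddle point; over 233 steps of the class, computed alike, the median is 27%, and the middle eight tenths run from 23% to 30%: this step lies at the lower edge of that span, within a point of its end. Of these steps the half with a reaction energy of -44.0 kcal/mol or under has its saddle points at a median of 25%, the other half at 28%: in this class the bonds have come less far at the saddle points of the more downhill steps; this step is of the more downhill half. Three classes, computed alike and ordered by their median reaction energies, each with that median and, behind it, the median of how far the bonds have come at its saddle points: this step's own class, 233 steps: -44.0 kcal/mol, 27%; 66 steps of the kind a transfer of two hydrogens from formic acid to a carbonyl group, drawn as one step: -17.7 kcal/mol, 42%; 284 steps of the kind a four-electron ring opening of a 1-azetine: -6.2 kcal/mol, 46%. Within 4 points of the median of this step's class: there lie eight of ten or more of its steps, and so much a next step of the class has to allow for; less far the more downhill that next step is.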